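Take the step as drawn, `COC(OC)[C@H:3]1[C:1](=O)[CH:7]=[C:9]1C(F)(F)F>>COC(OC)/[CH:3]=[C:9](/C(F)(F)F)[CH:7]=[C:1]=O`, and begin with what sits on the reacting atoms. C1 is the carbonyl carbon, double-bonded to its oxygen and joined to C3 and C7. C3 carries a hydrogen and the dimethoxymethyl group. C7 carries a hydrogen, C9 carries the trifluoromethyl group, and C7 and C9 share the double bond of the ring. How big is that ring? The reactant as drawn holds a four-membered ring.

What has to change on the way to the product? You can read it straight off the two drawings. C1-C3 breaks, so the ring opens. C1-C7 rises to a double bond and C9-C3 rises to a double bond, while C7-C9 drops to a single bond. As drawn, from left to right, this step is an electrocyclic ring opening of a cyclobutenone to a vinylketene.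

The saddle point and the minima on both sides were optimised at B3LYP-D3(BJ)/def2-SVP, and every other level you meet here is a single point on those geometries. The level is B3LYP-D3(BJ)/def2-SVP in the gas phase and the energies are given in electronic energy, unless something else is named; a barrier is counted from the reactant at its lowest located minimum. Two questions are open for you now. How high is the barrier at each level, and how far apart do the levels stand?

Take the shifts ahead of the barriers. What does the dispersion term do at the level of the geometry? At B3LYP-D3(BJ)/def2-SVP, in electronic energy, the D3(BJ) dispersion term moves the barrier, counted from the reactant at its lowest located minimum, by 0.3 kcal/mol, which counts as about the same. What does a change of basis set do, with the same functional kept? In electronic energy in the gas phase, the change from B3LYP-D3(BJ)/def2-SVP to B3LYP-D3(BJ)/6-31G(d)//B3LYP-D3(BJ)/def2-SVP moves the barrier, counted from the reactant at its lowest located minimum, by 0.7 kcal/mol, which counts as about the same. Now you change both functional and basis set. In electronic energy in the gas phase, the change from B3LYP-D3(BJ)/def2-SVP to M06-2X/def2-TZVP//B3LYP-D3(BJ)/def2-SVP raises the barrier, counted from the reactant at its lowest located minimum, by 1.6 kcal/mol. One further level remains for you to check. In electronic energy in the gas phase, the change from B3LYP-D3(BJ)/def2-SVP to ωB97X-D/def2-TZVP//B3LYP-D3(BJ)/def2-SVP raises the barrier, counted from the reactant at its lowest located minimum, by 2.9 kcal/mol.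

So how high is the barrier itself? On the geometries optimised at B3LYP-D3(BJ)/def2-SVP, the saddle point's and those of the minima on both sides, the barrier in electronic energy above the reactant at its lowest located minimum in the gas phase comes to 28.0 kcal/mol at B3LYP-D3(BJ)/def2-SVP, 28.3 kcal/mol at B3LYP/def2-SVP, 27.3 kcal/mol at B3LYP-D3(BJ)/6-31G(d), 29.6 kcal/mol at M06-2X/def2-TZVP and 30.9 kcal/mol at ωB97X-D/def2-TZVP.

Now turn to the two ends of the step. Where does the product stand against the reactant? You start from a reaction energy of -8.3 kcal/mol in electronic energy between the separate, relaxed molecules of the two sides at B3LYP-D3(BJ)/def2-SVP in the gas phase. Beside it stands a reaction energy of -7.4 kcal/mol in electronic energy between the separate, relaxed molecules of the two sides at B3LYP/def2-SVP//B3LYP-D3(BJ)/def2-SVP in the gas phase. Next in the row comes a reaction energy of -7.0 kcal/mol in electronic energy between the separate, relaxed molecules of the two sides at B3LYP-D3(BJ)/6-31G(d)//B3LYP-D3(BJ)/def2-SVP in the gas phase. Then you have a reaction energy of -7.5 kcal/mol in electronic energy between the separate, relaxed molecules of the two sides at M06-2X/def2-TZVP//B3LYP-D3(BJ)/def2-SVP in the gas phase. And you close the row with a reaction energy of -3.5 kcal/mol in electronic energy between the separate, relaxed molecules of the two sides at ωB97X-D/def2-TZVP//B3LYP-D3(BJ)/def2-SVP in the gas phase.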